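Two bonds have to be made in `CCC[C:9]#[N+:1][S-:2].C/[CH:4]=[CH:6]\C=O>>CCC[C:9]1=[N:1][S:2][C@@H:4](C)[C@H:6]1C=O`: C9-C6 and S2-C4. No bond is lost outright. C6-C4, double on the left, drops to a single bond, and C9-N1, triple on the left, is drawn as a double bond on the right.

The structures show what each partner brings. A propyl chain stands on C9, C9 is joined to N1, and N1 is joined to S2, the terminal atom. N1 bears a positive formal charge and S2 a negative one. In the other partner, C4 bears a methyl group and C6 an aldehyde group. So S2 ends up on the carbon with the methyl group, and C9 on the carbon with the aldehyde group.

The product as drawn holds a five-membered ring and carries no formal charges. Three ring atoms come from the left partner and two from the right. The propyl chain, the methyl group and the aldehyde group all stay outside the ring. C4 and C6 are drawn as stereocentres in the product.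

The step drawn here, read from left to right, is a 1,3-dipolar cycloaddition of a nitrile sulfide to an alkene.

Several things remain open. How high is the climb, and where along the path does the transition state lie? Do C9-C6 and S2-C4 change together or one after the other? And what energy separates the two ends of the path?

Two conventions come in here. Unless something else is named, an energy here is an electronic energy at B3LYP-D3(BJ)/def2-SVP in the gas phase, and a barrier is counted from the complex of the two partners. Bond orders are Wiberg bond orders in the IAO basis and charges are IAO charges.

Start with the atoms that are to be joined: the gap from C9 to C6 and the gap from S2 to C4, each with its bond order, and the energy at that place on the climb. 24% into the stretch of the path in which the bonds change, the electronic energy at B3LYP-D3(BJ)/def2-SVP in the gas phase stands at 7.6 kcal/mol above the complex of the two partners; C9-C6 is 2.59 Å long (bond order 0.08), S2-C4 is 2.69 Å long (0.19).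

The next thing to look for is the top of the climb. The transition state lies at 47% of the stretch of the path in which the bonds change. The saddle point in the calculation has a 10.9 kcal/mol barrier in electronic energy above the complex of the two partners at B3LYP-D3(BJ)/def2-SVP in the gas phase. Right beside it stands a 12.7 kcal/mol barrier in electronic energy above the complex of the two partners at ωB97M-V/def2-TZVP//B3LYP-D3(BJ)/def2-SVP in the gas phase.

Where does the saddle point stand when the bonds are the yardstick? Judged by how far the bond changes have come, the transition state is early.

That leaves the question about the two new bonds. S2-C4 reaches half of its change at 55% of the stretch of the path in which the bonds change, and C9-C6 reaches half of its change at 62% of that stretch.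

How many stages does the path pass through? The path has a single stage.

Beyond the saddle point, look again at the same two gaps and the same two bond orders, now on the far side of the top. 76% into the stretch of the path in which the bonds change, the electronic energy at B3LYP-D3(BJ)/def2-SVP in the gas phase stands at 0.5 kcal/mol below the complex of the two partners; C9-C6 is 1.90 Å long (bond order 0.68), S2-C4 is 2.24 Å long (0.73). The point at 76% of that stretch is not the path's end: its energy stands 24.1 kcal/mol above the minimum at the product end of the path. The calculation gives a reaction energy of -24.6 kcal/mol in electronic energy between the minima at the two ends of the path at B3LYP-D3(BJ)/def2-SVP in the gas phase. B3LYP-D3(BJ)/def2-SVP puts this step's reaction energy too high: on the same geometries ωB97M-V/def2-TZVP gives -35.0 kcal/mol.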